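`C/[CH:8]=[CH:4]\[N:6]=[CH:5]\C`

Which bonds have to be made and broken here, and between which of C4, C5, C8 and N6? Read them off the step as drawn: `C/[CH:8]=[CH:4]\[N:6]=[CH:5]\C>>C[CH:8]1[CH:4]=[N:6][CH:5]1C`. The steps classed with this one are steps that start from one molecule, taken from a public data set and computed anew; they share one pattern of bonds with it: a carbon-carbon bond forms, a carbon-nitrogen single bond becomes a double bond, a carbon-carbon double bond becomes a single bond and a carbon-nitrogen double bond becomes a single bond. For the class it counts which bonds change and which of them share an atom, nothing else in the molecule; no member has more than 10 non-hydrogen atoms.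

Now put the labels on that list yourself. The new bond is C5-C8, and it joins the two ends of the chain. C4-C8 drops to a single bond, C4-N6 rises to a double bond, and C5-N6 drops to a single bond. What are you starting from? An open chain of four heavy atoms, C8, C4, N6 and C5, with a double bond on either side of the single bond C4-N6. What sits on those atoms? C8 carries one hydrogen and a methyl group, C4 one hydrogen, N6 no hydrogen at all, and C5 one hydrogen and a methyl group. How is the chain drawn? Across the C4-C8 double bond, the methyl group and N6 stand cis; across the C5-N6 double bond, the methyl group and C4 stand trans. And what do you end with? A four-membered ring of C8, C4, N6 and C5, with C4-N6 as its one double bond. C5 and C8 now each bear a hydrogen, a methyl group and two ring bonds; C4 bears its hydrogen and N6 none.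

The geometries come from B3LYP-D3(BJ)/def2-SVP; the barriers, electronic energies in the gas phase, count from the minimum at the reactant end of the path. 45.2 kcal/mol at B3LYP/def2-SVP, 44.2 kcal/mol at B3LYP-D3(BJ)/def2-SVP: this step's barrier moves by -1.0 kcal/mol between the two. Among the 289 steps of its class computed alike the median move is -0.3 kcal/mol; between -0.8 kcal/mol and +0.1 kcal/mol lie eight of ten: this step lies under the lower end of that span. The class's median move is small, -0.3 kcal/mol, so it is the allowance that counts; for a next step computed alike expect the barrier at B3LYP-D3(BJ)/def2-SVP within 0.5 kcal/mol of its barrier at B3LYP/def2-SVP plus the class's median: the sum lay that near in eight of ten or more of the steps counted. This step's own barriers, 45.2 kcal/mol at B3LYP/def2-SVP and 44.2 kcal/mol at B3LYP-D3(BJ)/def2-SVP, differ by 1.0 kcal/mol; the sum with the median, 44.9 kcal/mol, is 0.7 kcal/mol off, outside the allowance. This step belongs to the 289 steps counted.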